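`[H]/[N:9]=[NH+:1]\[C:8](C)=[N:5]/[CH-:7]O`

A: One bond has to be made: C7-N9 forms. Nothing is broken outright. The open chain is `[H]/[N:9]=[NH+:1]\[C:8](C)=[N:5]/[CH-:7]O`, and the product is `C[C:8]1=[N:5][CH:7](O)[NH:9][NH:1]1`.

B: Read me the chain from end to end.

A: C7 carries the hydroxyl group and a formal negative charge. It is bonded to N5, N5 to C8, which carries the methyl group, C8 to N1, which holds the formal positive charge, and N1 to the terminal N9. Joining the two ends, C7 and N9, closes a ring, and at the saddle point the reacting atoms form a ring of five atoms.

B: And the bond between the two nitrogens?

A: N9-N1 is drawn double in the chain and drops to a single bond in the product. Both formal charges are gone in the drawn product.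

B: Then the open questions are how high the climb is, and how much the number moves from one level to the next. Which convention do we use?

A: Here barriers are counted from the minimum at the reactant end of the path; unless something else is named they are given in electronic energy, in the gas phase, at B3LYP-D3(BJ)/def2-SVP.

B: Start with the geometry's own level.

A: There the calculation gives a barrier of 7.2 kcal/mol in electronic energy above the minimum at the reactant end of the path at B3LYP-D3(BJ)/def2-SVP in the gas phase. For the whole step it gives a -26.1 kcal/mol reaction energy in electronic energy between the minima at the two ends of the path at B3LYP-D3(BJ)/def2-SVP in the gas phase.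

B: What does the dispersion term do to the climb?

A: According to the calculation, at B3LYP-D3(BJ)/def2-SVP, in electronic energy, the D3(BJ) dispersion term moves the barrier, counted from the minimum at the reactant end of the path, by 0.4 kcal/mol, which counts as about the same.

B: Now all the levels side by side, on the same set of optimised structures.

A: The calculation finds that with the saddle point and the minima on both sides kept as optimised at B3LYP-D3(BJ)/def2-SVP, the barrier in electronic energy above the minimum at the reactant end of the path in the gas phase comes to 7.2 kcal/mol at B3LYP-D3(BJ)/def2-SVP, 7.6 kcal/mol at B3LYP/def2-SVP, 6.8 kcal/mol at M06-2X/def2-TZVP and 4.9 kcal/mol at ωB97M-V/def2-TZVP.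

B: What is the shift for the first of the two triple-zeta levels?

A: By the calculation, in electronic energy in the gas phase, the change from B3LYP-D3(BJ)/def2-SVP to M06-2X/def2-TZVP//B3LYP-D3(BJ)/def2-SVP moves the barrier, counted from the minimum at the reactant end of the path, by 0.3 kcal/mol, which counts as about the same. For the reaction energy it gives a -34.2 kcal/mol reaction energy in electronic energy between the minima at the two ends of the path at M06-2X/def2-TZVP//B3LYP-D3(BJ)/def2-SVP in the gas phase.

B: And the remaining one?

A: Its reaction energy comes out as a -36.9 kcal/mol reaction energy in electronic energy between the minima at the two ends of the path at ωB97M-V/def2-TZVP//B3LYP-D3(BJ)/def2-SVP in the gas phase. As for the barrier, in electronic energy in the gas phase, the change from B3LYP-D3(BJ)/def2-SVP to ωB97M-V/def2-TZVP//B3LYP-D3(BJ)/def2-SVP lowers the barrier, counted from the minimum at the reactant end of the path, by 2.3 kcal/mol.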